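How high is the barrier of this step, and how far does that number differ from one level of theory to another?

Start from the bonds in `N#CC[C:8]#[N+:9][S-:1].FC(F)(F)Oc1cccc([CH:6]=[O:3])c1>>N#CC[C:8]1=[N:9][S:1][C@@H:6](c2cccc(OC(F)(F)F)c2)[O:3]1`. Two bonds have to form, C8-O3 and S1-C6. O3-C6 drops to a single bond, and C8-N9, drawn triple on the left, is drawn double on the right. On the left, N9 carries the positive formal charge and S1 the negative one. Follow the atoms round on the right: C8, N9, S1, C6 and O3 make up a five-membered ring. C8 keeps its methylene group with the cyano group on it, and C6 keeps its benzene ring with the trifluoromethoxy group.

The step drawn here, read from left to right, is a 1,3-dipolar cycloaddition of a nitrile sulfide to a carbonyl group.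

Two questions are open. How high does the path climb between these two ends? And what does each level give for that climb on one and the same set of structures?

The saddle point and the minima on both sides were optimised at B3LYP-D3(BJ)/def2-SVP, and each other level here is a single point on those geometries. Barriers are counted from the complex of the two partners; unless something else is named they are given in electronic energy, in the gas phase, at B3LYP-D3(BJ)/def2-SVP.

The calculation gives a barrier in electronic energy above the complex of the two partners at B3LYP-D3(BJ)/def2-SVP in the gas phase that comes to 11.1 kcal/mol. For the step as a whole there is a reaction energy in electronic energy between the minima at the two ends of the path at B3LYP-D3(BJ)/def2-SVP in the gas phase that comes to -21.1 kcal/mol.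

Now take the dispersion term out of the energy. Next comes a barrier in electronic energy above the complex of the two partners at B3LYP/def2-SVP//B3LYP-D3(BJ)/def2-SVP in the gas phase that comes to 11.6 kcal/mol. Beside it stands a reaction energy in electronic energy between the minima at the two ends of the path at B3LYP/def2-SVP//B3LYP-D3(BJ)/def2-SVP in the gas phase that comes to -21.5 kcal/mol. What is the dispersion term's part in the barrier? At B3LYP-D3(BJ)/def2-SVP, in electronic energy, the D3(BJ) dispersion term moves the barrier, counted from the complex of the two partners, by 0.5 kcal/mol, which counts as about the same.

The next level keeps the basis set and brings another functional. Here the calculation yields a barrier in electronic energy above the complex of the two partners at PBE0-D3(BJ)/def2-SVP//B3LYP-D3(BJ)/def2-SVP in the gas phase that comes to 9.1 kcal/mol. The two ends of the step are then separated by a reaction energy in electronic energy between the minima at the two ends of the path at PBE0-D3(BJ)/def2-SVP//B3LYP-D3(BJ)/def2-SVP in the gas phase that comes to -30.5 kcal/mol. What is the shift? Set against B3LYP-D3(BJ)/def2-SVP, PBE0-D3(BJ)/def2-SVP//B3LYP-D3(BJ)/def2-SVP lowers the barrier, counted from the complex of the two partners, by 2.0 kcal/mol, both in electronic energy in the gas phase.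

Another functional comes next, this time with another basis set as well. On those geometries the result is a barrier in electronic energy above the complex of the two partners at M06-2X/6-31G(d)//B3LYP-D3(BJ)/def2-SVP in the gas phase that comes to 14.0 kcal/mol. With it goes a reaction energy in electronic energy between the minima at the two ends of the path at M06-2X/6-31G(d)//B3LYP-D3(BJ)/def2-SVP in the gas phase that comes to -28.4 kcal/mol. And the shift? Set against B3LYP-D3(BJ)/def2-SVP, M06-2X/6-31G(d)//B3LYP-D3(BJ)/def2-SVP raises the barrier, counted from the complex of the two partners, by 2.9 kcal/mol, both in electronic energy in the gas phase.

The remaining two levels share one basis set. The first of them yields a barrier in electronic energy above the complex of the two partners at ωB97X-D/def2-TZVP//B3LYP-D3(BJ)/def2-SVP in the gas phase that comes to 13.8 kcal/mol. For the ends of the path it has a reaction energy in electronic energy between the minima at the two ends of the path at ωB97X-D/def2-TZVP//B3LYP-D3(BJ)/def2-SVP in the gas phase that comes to -29.2 kcal/mol. Set against B3LYP-D3(BJ)/def2-SVP, ωB97X-D/def2-TZVP//B3LYP-D3(BJ)/def2-SVP raises the barrier, counted from the complex of the two partners, by 2.7 kcal/mol, both in electronic energy in the gas phase.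

The last level gives a barrier in electronic energy above the complex of the two partners at ωB97M-V/def2-TZVP//B3LYP-D3(BJ)/def2-SVP in the gas phase that comes to 11.9 kcal/mol. Its figure for the ends of the path is a reaction energy in electronic energy between the minima at the two ends of the path at ωB97M-V/def2-TZVP//B3LYP-D3(BJ)/def2-SVP in the gas phase that comes to -32.3 kcal/mol. Set against B3LYP-D3(BJ)/def2-SVP, ωB97M-V/def2-TZVP//B3LYP-D3(BJ)/def2-SVP moves the barrier, counted from the complex of the two partners, by 0.8 kcal/mol, which counts as about the same, both in electronic energy in the gas phase.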